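A: Take the bonds that have to change in `CC(C)[C@@:6]1(C(F)(F)F)[CH2:2][C:8](=O)[O:9]1>>CC(C)[C:6](C(F)(F)F)=[O:9].O=[C:8]=[CH2:2]`: C2-C6 and O9-C8 break, and C2-C8 and C6-O9 each rise to a double bond.

B: Where do those four bonds stand in the reactant?

A: They are the four bonds of one ring. The reactant `CC(C)[C@@:6]1(C(F)(F)F)[CH2:2][C:8](=O)[O:9]1` is a four-membered lactone, with C6, C2, C8 and O9 around the ring in that order.

B: So every ring bond is on your list. What comes away?

A: Two molecules from one. C6 and O9 stay bonded and become the ketone `CC(C)C(=O)C(F)(F)F`; C2 and C8 stay bonded and become ketene, `C=C=O`.

B: Do the atoms outside the ring take part in the bond changes?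

A: As drawn, the outer groups travel unchanged. C6 carries an isopropyl group and a trifluoromethyl group, and both stay on it in the ketone. C8 keeps its exocyclic carbonyl oxygen, and C2 keeps its two hydrogens.

B: And the stereocentre?

A: C6 is a stereocentre in the lactone, with four different neighbours. In the ketone that carbon has three neighbours, one of them O9 through a double bond, so the stereocentre is gone.

B: Does a bond arise between atoms that were apart in the reactant?

A: None does, and no hydrogen shifts. C2-C8 is single in the ring and double in ketene; C6-O9 is single in the ring and double in the ketone.

B: So C2-C6 and O9-C8 are opposite sides of the ring, and the other two sides survive as double bonds. How high is the saddle point on the way to the two molecules?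

A: No structure was relaxed in a solvent: each number there rests on single points at the gas-phase geometries and is set against the gas phase; energies are electronic, at B3LYP-D3(BJ)/def2-SVP, the barrier counted from the minimum at the reactant end of the path; 0.5 kcal/mol or less counts as about the same. The calculation finds a barrier of 54.9 kcal/mol in the gas phase.

B: For acetonitrile, the conductor-like model raises the barrier by 1.2 kcal/mol; SMD raises it by 1.6 kcal/mol.

A: For toluene, the conductor-like model raises the barrier by 0.7 kcal/mol; SMD raises it by 0.9 kcal/mol.

B: In the conductor-like model the barrier comes out about the same in acetonitrile and in toluene: 0.5 kcal/mol apart.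

A: Charges are IAO charges. The labelled atoms are C2, C6, C8 and O9 of the ring as drawn, where C2-C6 and O9-C8 break and C2-C8 and C6-O9 rise to double bonds.

B: Signs aside, the labelled atoms bear 0.36 e more charge at the transition state than at the reactant end of the path. Of every 100 steps computed alike whose labelled atoms bear over 0.10 e more charge, signs aside, at the transition state, acetonitrile in the conductor-like model lowers the barrier in 73, leaves it about the same in 20 and raises it in 7: this step is one of the 7 with the higher barrier; in SMD acetonitrile raises this step's barrier.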